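`FC(F)(F)c1ccc(-c2cc[c:5]([N+:3]#[C-:2])cc2)cc1`

Let us start with the bonds. In this step C5-C2 has to form and C5-N3 has to break, and no other bond is made or broken. Here is the step as drawn: `FC(F)(F)c1ccc(-c2cc[c:5]([N+:3]#[C-:2])cc2)cc1>>FC(F)(F)c1ccc(-c2cc[c:5]([C:2]#[N:3])cc2)cc1`. The step drawn here, read from left to right, is a rearrangement of an isocyanide to a nitrile.

Read the left side with me. You have two six-membered rings joined by a single bond. One ring carries the trifluoromethyl group. The other ring holds C5, and C5 carries N3. N3 is joined to C2 by a triple bond, and C2 is the terminal atom of the chain. What about formal charges? N3 has a plus charge and C2 a minus charge.

Now read the right side. C5 carries C2, C2 is joined to N3 by a triple bond, and N3 is the terminal atom. The formal charges are gone. The two rings and the trifluoromethyl group are drawn the same on both sides. So what has happened between the two drawings? C2 and N3 stay joined to each other, and the pair is attached to C5 by its other end. You have the whole cast now: one ring atom, C5, and its two neighbours, C2 and N3.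

That leaves you with four questions. How high is the barrier on the way from left to right? How many stages does the path have? Where along the path does the transition state lie? And do the two bonds change together or one after the other? Keep those in mind and walk along the path with me.

You need two conventions for the walk. Barriers are counted from the minimum at the reactant end of the path; unless something else is named they are given in electronic energy, in the gas phase, at B3LYP-D3(BJ)/def2-SVP. Charges are IAO charges and bond orders are Wiberg bond orders in the IAO basis. Positions on the path count as percentages of the stretch in which the bonds change.

Put your finger on C5 and watch its distances to C2 and to N3. 4% into the stretch of the path in which the bonds change, the electronic energy at B3LYP-D3(BJ)/def2-SVP in the gas phase stands at 20.6 kcal/mol above the minimum at the reactant end of the path; C5-C2 is 2.26 Å long (bond order 0.06), C5-N3 is 1.43 Å long (0.96).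

How high does the path go? For the climb the calculation finds a barrier in electronic energy above the minimum at the reactant end of the path at B3LYP-D3(BJ)/def2-SVP in the gas phase that comes to 42.0 kcal/mol. Beside it stands a barrier in electronic energy above the minimum at the reactant end of the path at ωB97M-V/def2-TZVP//B3LYP-D3(BJ)/def2-SVP in the gas phase that comes to 37.2 kcal/mol.

How many stages are there? The path runs in one stage. Where does the transition state lie? The transition state lies at 63% of the stretch of the path in which the bonds change. And how do you judge that position? Judged by how far the bond changes have come, the transition state is late.

Now take the two bonds, each on its own. Do they change together or one after the other? C5-C2 reaches half of its change at 53% of the stretch of the path in which the bonds change, and C5-N3 reaches half of its change at 57% of that stretch.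

Go on along the path, beyond the transition state, and put your finger back on C5. Read the same two distances and their bond orders once more. 98% into the stretch of the path in which the bonds change, the electronic energy at B3LYP-D3(BJ)/def2-SVP in the gas phase stands at 22.1 kcal/mol above the minimum at the reactant end of the path; C5-C2 is 1.48 Å long (bond order 1.00), C5-N3 is 2.20 Å long (0.05). The point at 98% of that stretch is not the path's end: its energy stands 41.3 kcal/mol above the minimum at the product end of the path. The step as drawn has a -19.2 kcal/mol reaction energy in electronic energy between the minima at the two ends of the path at B3LYP-D3(BJ)/def2-SVP in the gas phase.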